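I start with what the drawing puts on the reacting atoms: `COC(=O)[C:9](S(C)(=O)=O)=[N+:1]=[N-:3].c1coc([C:5]#[CH:8])c1>>COC(=O)[C@:9]1(S(C)(=O)=O)[N:1]=[N:3][C:5](c2ccco2)=[CH:8]1`.

The step drawn here, read from left to right, is a 1,3-dipolar cycloaddition of a diazo compound to an alkyne.

The diazo compound has two groups on one carbon: C9 carries a methyl ester group and a methylsulfonyl group next to the diazo unit, and it bears no hydrogen. The diazo unit is the chain C9, N1, N3, drawn with a double bond from C9 to N1 and a double bond from N1 to N3. N1 carries the formal plus charge and N3 the formal minus charge. The alkyne partner is a furan with a triple bond on the ring carbon next to the ring oxygen. C5 is the alkyne carbon joined to that furan carbon, and C8 is the terminal alkyne carbon, bearing one hydrogen. The furan ring, the ester group and the methylsulfonyl group are drawn the same on both sides of the arrow.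

Two bonds form between the molecules. C9-C8 joins the diazo carbon to the terminal alkyne carbon, and N3-C5 joins the end nitrogen to the alkyne carbon that bears the furan. C9-N1 drops to a single bond, and C8-C5 drops from a triple to a double bond. N1-N3 is drawn as a double bond on both sides of the arrow. No bond breaks, and every atom of both molecules ends up in the product. At the saddle point the reacting atoms C9, N1, N3, C5 and C8 form a ring of five atoms, and the ester carbonyl group is s-cis to the reacting C9-N1 double bond.

What is new in the product is a five-membered ring with two double bonds in it. C9 now bears four single bonds and is drawn as a stereocentre, and the formal charges are gone.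

Both barriers count from the separated molecules, at B3LYP-D3(BJ)/def2-SVP, with geometries and harmonic frequencies of that level, as ideal gases at 298.15 K and 1 atm each; in this class two molecules meet at the saddle point. The Gibbs free energy of activation is the electronic barrier plus the changes in zero-point energy and thermal enthalpy, plus the entropy term, which is minus the temperature times the change in entropy. This reaction's barrier: 14.9 kcal/mol in electronic energy, 27.5 kcal/mol in free energy; the correction is +12.6 kcal/mol. The entropy term alone comes to +12.5 kcal/mol: at the saddle point two molecules move as one unit, and free motion has turned into vibration. 227 reactions of the class are counted: their median correction is +12.8 kcal/mol, and four of five run from +11.6 kcal/mol to +14.4 kcal/mol; here it lies inside that range. A margin of 1.6 kcal/mol around the electronic barrier plus 12.8 kcal/mol took in at least four in five of these reactions: keep it for a further reaction. 14.9 kcal/mol plus 12.8 kcal/mol makes 27.7 kcal/mol; computed: 27.5 kcal/mol; the gap, 0.2 kcal/mol, lies inside the margin. This step's electronic barrier is better taken from ωB97M-V/def2-TZVP, which on the same geometries gives 21.9 kcal/mol.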